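How do I read this reaction, `[N-:9]=[N+:8]=[O:7].C[C:2](C)=[CH:1][N+](=O)[O-]>>C[C:2]1(C)[O:7][N:8]=[N:9][C@H:1]1[N+](=O)[O-]`, which bonds change in it, and how far does its barrier depend on the method of calculation?

Two bonds have to be made, O7-C2 and N9-C1, and none has to break outright: O7-N8 drops to a single bond, and C2-C1 drops to a single bond. As drawn, from left to right, this step is a 1,3-dipolar cycloaddition of nitrous oxide to an alkene.

Take the two molecules in turn. Nitrous oxide is the chain N9, N8, O7, drawn with two double bonds, a formal negative charge on N9 and a formal positive charge on N8. The alkene carries its double bond between C1 and C2. C2 bears two methyl groups, and C1 bears one hydrogen and a nitro group. The oxygen end of the chain therefore joins the carbon with the two methyl groups, and the nitrogen end joins the carbon with the nitro group. What is new in the product is a five-membered ring of C1, C2, O7, N8 and N9, with the formal charges on N8 and N9 gone and C1 drawn as a stereocentre of one configuration.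

The geometries come from B3LYP-D3(BJ)/def2-SVP; the barriers, electronic energies in the gas phase, count from the separated molecules. This step's barrier is 33.4 kcal/mol at M06-2X/def2-TZVP and 30.1 kcal/mol at ωB97M-V/def2-TZVP: it moves by -3.3 kcal/mol. The median move among 284 steps of its class computed alike is -2.9 kcal/mol; eight of ten are found in the span from -3.3 kcal/mol to -2.6 kcal/mol: this step lies at the lower edge of that span. For a next step of this class computed alike, add the class's median to its barrier at M06-2X/def2-TZVP and allow 0.4 kcal/mol either way for the barrier at ωB97M-V/def2-TZVP: no fewer than eight of ten counted steps lay within the allowance. Left as it stands, this step's 33.4 kcal/mol at M06-2X/def2-TZVP lies 3.3 kcal/mol from its barrier at ωB97M-V/def2-TZVP; the sum comes to 30.5 kcal/mol with the median, 0.4 kcal/mol away: within the allowance. This step is itself among the 284 steps counted.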